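Three kinds of group sit on the reacting atoms of the reactant in `CCC[C:8](=[O:3])[N:2](C)[Si:4](C)(C)C>>CCC/[C:8]([O:3][Si:4](C)(C)C)=[N:2]\C`: a propyl chain on the carbonyl carbon C8, and a methyl group and a trimethylsilyl group on the nitrogen N2. As drawn, from left to right, this step is a 1,3-shift of a silyl group from nitrogen to oxygen. The reactant is a tertiary amide. C8 bears the propyl chain, a double bond to the oxygen O3 and a single bond to N2. N2 has three single bonds, to C8, to the methyl carbon and to the silicon Si4. O3 is bonded to C8 alone and carries no further substituent. Si4 has four single bonds, three to methyl groups and one to N2. No atom in the drawn structures of reactant or product carries a formal charge, and the two structures are isomers, with the same atoms in a different connection. The reacting atoms form the chain O3, C8, N2, Si4, and four bonds along and across this chain change. The Si4-N2 bond breaks and the Si4-O3 bond forms, so the silicon changes its partner from nitrogen to oxygen. The N2-C8 bond rises to a double bond, and the C8-O3 bond drops to a single bond. The propyl chain on C8, the methyl group on N2 and the three methyl groups on Si4 keep their attachments throughout. The product is a silyl imidate: its new features are the Si4-O3 single bond and the N2-C8 double bond, and O3 now bridges C8 and Si4, while N2 bears the methyl group and the double bond to C8. In this class one molecule passes through the saddle point; level, geometries and harmonic frequencies: B3LYP-D3(BJ)/def2-SVP, gas phase; both barriers count from the reactant at its lowest located minimum. Vibrations keep half a quantum each even at absolute zero: the zero-point energy; its change on the way to the saddle point goes into the barrier. A correction of -0.7 kcal/mol leads from 17.8 kcal/mol in electronic energy to 17.1 kcal/mol with zero-point energy. Over 104 counted reactions of the class: a median of -0.5 kcal/mol, -0.8 kcal/mol to -0.3 kcal/mol for four in five. Among these reactions a correction of -0.5 kcal/mol brought the electronic barrier to the one with zero-point energy, within a margin of 0.3 kcal/mol, in at least four cases in five. Here: 17.3 kcal/mol with the median correction, 17.1 kcal/mol by the calculation: 0.2 kcal/mol apart, inside the margin.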